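Start with what is on the page. `Br[C:4]#[N+:3][O-:8]` carries a bromine on its carbon, C4, and that carbon is tied to N3, which holds the oxygen O8. `C[C:5](C)=[CH:1]c1c(F)c(F)c(F)c(F)c1F` has its double bond between C1 and C5. C5 carries two methyl groups. C1 carries one hydrogen and a pentafluorophenyl ring.

Each partner has two different ends, and there are two ways to join them. One way puts the methyl-bearing carbon at oxygen: `Br[C:4]#[N+:3][O-:8].C[C:5](C)=[CH:1]c1c(F)c(F)c(F)c(F)c1F>>C[C:5]1(C)[O:8][N:3]=[C:4](Br)[C@H:1]1c1c(F)c(F)c(F)c(F)c1F`. Here C4-C1 forms and O8-C5 forms. The other way puts the methyl-bearing carbon at carbon: `Br[C:4]#[N+:3][O-:8].C[C:5](C)=[CH:1]c1c(F)c(F)c(F)c(F)c1F>>C[C:5]1(C)[C:4](Br)=[N:3][O:8][C@H:1]1c1c(F)c(F)c(F)c(F)c1F`. Here C4-C5 forms and O8-C1 forms. Either way the product has a ring of five atoms with the bromine still on C4, N3-C4 goes from a triple to a double bond, and C1-C5 drops to a single bond. The two methyl groups end up next to the ring oxygen in the first product and next to the bromine-bearing carbon in the second.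

The forecaster reasoned that the carbon-carbon bond would form earlier and tighter than the carbon-oxygen bond. It reasoned that whichever alkene carbon met C4 would have to tolerate a close approach of the bromine. The forecaster judged that forcing C4 onto C5 would push the two methyl groups against the bromine. It argued that oxygen would prefer C5 for carrying developing positive character. The forecaster assumed that C1 would accept the bond to C4 with less trouble, and that the pentafluorophenyl ring next to it would welcome the carbon end of the nitrile oxide. The forecaster expected that the path with the methyl-bearing carbon at oxygen would have the lower barrier. It expected that a pull of orbital overlap toward C4-C5 would trim the gap and leave its direction alone.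

Now the energies: the level is ωB97M-V/def2-TZVP//B3LYP-D3(BJ)/def2-SVP in the gas phase, the energies are given in electronic energy and a barrier is counted from the separated molecules, unless something else is named. On the direction of the gap, the blind forecast that the methyl-bearing carbon at oxygen path would have the lower barrier holds: the barrier in electronic energy above the separated molecules at ωB97M-V/def2-TZVP//B3LYP-D3(BJ)/def2-SVP in the gas phase on the methyl-bearing carbon at carbon path, 12.6 kcal/mol, is higher than that on the methyl-bearing carbon at oxygen path, 10.3 kcal/mol. The blind forecast of 2.5 kcal/mol for the gap by which the methyl-bearing carbon at oxygen path would lie below the other, both barriers taken in electronic energy above the separated molecules at ωB97M-V/def2-TZVP//B3LYP-D3(BJ)/def2-SVP in the gas phase, came out 0.2 kcal/mol too large, which counts as a hit.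

Read as one figure, the barrier in electronic energy above the separated molecules at ωB97M-V/def2-TZVP//B3LYP-D3(BJ)/def2-SVP in the gas phase of the methyl-bearing carbon at oxygen path lies 2.3 kcal/mol below that of the methyl-bearing carbon at carbon path, and the methyl-bearing carbon at oxygen path is favoured over the methyl-bearing carbon at carbon path, of the paths computed. Turning from the barriers to the finished rings, the reaction energy in electronic energy between the separate, relaxed molecules of the two sides at ωB97M-V/def2-TZVP//B3LYP-D3(BJ)/def2-SVP in the gas phase on the methyl-bearing carbon at carbon path, -54.0 kcal/mol, is higher than that on the methyl-bearing carbon at oxygen path, -57.0 kcal/mol.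

For the new bonds, the bond orders are of Wiberg's kind, in the IAO basis, at B3LYP-D3(BJ)/def2-SVP. How far along are they when each path reaches its transition state? Take the pair C4-C1 and O8-C5. C4-C1 has made 25% of its change in bond order at the transition state of the methyl-bearing carbon at oxygen path, and O8-C5 has made 20% of its change in bond order. The rival pair is C4-C5 and O8-C1. C4-C5 has made 27% of its change in bond order at the transition state of the methyl-bearing carbon at carbon path, and O8-C1 has made 20% of its change in bond order. Looking at the two saddle points side by side, the transition state is early in both paths, and the two paths are about the same in the mean share of their change in bond order that the two forming bonds have made and the synchronicity, all at the transition state.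

A second pair of barriers belongs here: the barrier in electronic energy above the separated molecules at B3LYP-D3(BJ)/def2-SVP in the gas phase on the methyl-bearing carbon at oxygen path, 4.7 kcal/mol, is lower than that on the methyl-bearing carbon at carbon path, 6.4 kcal/mol.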